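The bonds to be made and broken are read from the step `C[N-:8][N+:6]#[C:2]C(F)(F)F.CS[C:5]#[C:4]C>>CS[c:5]1[c:2](C(F)(F)F)[n:6][n:8](C)[c:4]1C`. As drawn, from left to right, this step is a 1,3-dipolar cycloaddition of a nitrile imine to an alkyne. Two bonds form, C2-C5 and N8-C4, and no bond breaks as drawn. The nitrile imine `C[N-:8][N+:6]#[C:2]C(F)(F)F` is an open chain of the reacting atoms C2, N6 and N8: C2 is joined to N6 by a triple bond and N6 to N8 by a single bond, with a formal positive charge on N6 and a formal negative charge on N8. A trifluoromethyl group stands on C2 and a methyl group on N8, while N6 carries no substituent. The alkyne `CS[C:5]#[C:4]C` has its triple bond at C5-C4, with a methylthio group attached through sulfur at C5 and a methyl group at C4. The product `CS[c:5]1[c:2](C(F)(F)F)[n:6][n:8](C)[c:4]1C` is a pyrazole, a single molecule without formal charges, whose ring of five atoms runs C2, N6, N8, C4, C5. The sulfur-bearing C5 is bonded to C2, and the methyl-bearing C4 to N8. With alternating bonds written in this ring, C2-N6 and C5-C4 are double bonds.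

All energies are electronic energies in the gas phase; each reaction energy is taken between the separate, relaxed molecules of the two sides; the geometries come from B3LYP-D3(BJ)/def2-SVP and stay the same at both levels. From M06-2X/def2-TZVP to ωB97M-V/def2-TZVP this step's reaction energy goes from -112.9 kcal/mol to -117.2 kcal/mol: a shift of -4.3 kcal/mol. For this class (384 counted steps), the shift has a median of -4.0 kcal/mol, eight of ten from -5.1 kcal/mol to -3.1 kcal/mol; this step is among those counted and lies inside that span. On a further step of the class, the estimate of the reaction energy at ωB97M-V/def2-TZVP is the value at M06-2X/def2-TZVP less 4.0 kcal/mol, usually to within 1.1 kcal/mol, as far as that span reaches from the median; what the margin covers is the shift's spread among the counted steps, not the error of either level. Worked on this step, -112.9 kcal/mol less 4.0 kcal/mol makes -116.9 kcal/mol, against -117.2 kcal/mol at ωB97M-V/def2-TZVP, 0.3 kcal/mol away, inside the margin.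

How often such an estimate holds was counted on some computed cases of the class; for further cases it may hold less often.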